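Student: If someone tells me "the barrier" of this step, which number am I being told?

Tutor: Begin with the drawing: `C/[N:1]=[CH:9]/[N-:5][N+:4]#[C:8]c1cccc(Cl)c1>>C[n:1]1[cH:9][n:5][n:4][c:8]1-c1cccc(Cl)c1`. On the left, N1 carries a methyl group and a double bond to C9, and C9 bears one hydrogen. C9 is joined to N5, which has a formal negative charge. Next along stands N4, with a formal positive charge and a triple bond to C8, and C8 carries the chlorophenyl ring. The product on the right is neutral as drawn. It has a five-membered ring of three nitrogens and two carbons, with the methyl group and the chlorophenyl ring on neighbouring ring atoms. The bond that must form is C8-N1. The step drawn here, read from left to right, is a ring closure of an N-imidoyl nitrile imine to a 4H-1,2,4-triazole.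

So two questions are open. How high is the saddle point on the way to that ring, and how does the figure depend on the kind of energy we count? What follows is electronic energy at ωB97M-V/def2-TZVP on geometries from B3LYP-D3(BJ)/def2-SVP in the gas phase, with each barrier counted from the reactant at its lowest located minimum, wherever nothing else is named. On that footing the step faces a 4.6 kcal/mol barrier above the reactant at its lowest located minimum, in electronic energy at ωB97M-V/def2-TZVP//B3LYP-D3(BJ)/def2-SVP in the gas phase.

Every figure from here on belongs to that same saddle point, and each one needs the name of its kind of energy beside it. Next comes a 4.2 kcal/mol barrier above the reactant at its lowest located minimum, in electronic energy with zero-point energy at ωB97M-V/def2-TZVP//B3LYP-D3(BJ)/def2-SVP in the gas phase.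

The enthalpy of activation is the difference in enthalpy between the saddle point and the reactant, the heat content of each with its vibrational and thermal energy included. For this step the calculation arrives at a 3.6 kcal/mol barrier above the reactant at its lowest located minimum, in enthalpy at ωB97M-V/def2-TZVP//B3LYP-D3(BJ)/def2-SVP in the gas phase.

Free energy is the next kind, and its plain harmonic form yields a 5.2 kcal/mol barrier above the reactant at its lowest located minimum, in free energy (harmonic, 1 atm) at ωB97M-V/def2-TZVP//B3LYP-D3(BJ)/def2-SVP in the gas phase. Treat the low modes by Grimme's recipe and you have a 4.9 kcal/mol barrier above the reactant at its lowest located minimum, in free energy (low modes after Grimme, 1 atm) at ωB97M-V/def2-TZVP//B3LYP-D3(BJ)/def2-SVP in the gas phase.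

The last thing to vary is the standard state. The harmonic treatment then comes to a 5.2 kcal/mol barrier above the reactant at its lowest located minimum, in free energy (harmonic, 1 M) at ωB97M-V/def2-TZVP//B3LYP-D3(BJ)/def2-SVP in the gas phase. The Grimme treatment comes to a 4.9 kcal/mol barrier above the reactant at its lowest located minimum, in free energy (low modes after Grimme, 1 M) at ωB97M-V/def2-TZVP//B3LYP-D3(BJ)/def2-SVP in the gas phase.

And where does the step lead? It leads to the ring on the right. The step has a -52.7 kcal/mol reaction energy between the minima at the two ends of the path, in electronic energy at B3LYP-D3(BJ)/def2-SVP in the gas phase. It also has a -61.2 kcal/mol reaction energy between the minima at the two ends of the path, in electronic energy at ωB97M-V/def2-TZVP//B3LYP-D3(BJ)/def2-SVP in the gas phase.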